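What sits on the reacting atoms? The drawing answers that much: `CS[C:4]([O:5][CH2:2][C:6](Br)=[CH2:3])=[S:8]>>CS[C:4](=[O:5])[S:8][CH2:3][C:6](Br)=[CH2:2]`. On the left, C4 bears a methylthio group, O5 and a doubly bonded S8. O5 carries the methylene carbon C2, and its neighbour C6 bears the bromine and the methylene end C3.

The step drawn here, read from left to right, is a concerted [3,3] rearrangement of an O-allylic thiono compound to the S-allylic thiolo compound.

The new bond is S8-C3, and O5-C2 breaks. C4-O5 rises to a double bond and S8-C4 drops to a single bond. In the allyl part, C2-C6 rises to a double bond and C6-C3 drops to a single bond. At the saddle point the reacting atoms form a ring of six atoms with a boat shape.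

What should the energies be? The forecaster reasoned that the thiocarbonyl pi bond of the reactant was weak and that the carbonyl pi bond of the product was much stronger. It reasoned that the single bonds exchanged would roughly balance, so the step should run downhill. The forecaster thought the bromine on C6 would only slightly modulate the reaction energy. The forecaster reasoned that the soft sulfur terminus and a readily loosened allylic carbon-oxygen bond should ease the shift. It expected the boat arrangement to pay a penalty from eclipsing and poorer overlap at the termini.

A barrier means nothing until its terms are fixed: the level is ωB97M-V/def2-TZVP//B3LYP-D3(BJ)/def2-SVP in the gas phase and the energies are given in electronic energy, unless something else is named; a barrier is counted from the reactant at its lowest located minimum.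

How high is the saddle point, then? The climb comes out as a 31.8 kcal/mol barrier in electronic energy above the reactant at its lowest located minimum at ωB97M-V/def2-TZVP//B3LYP-D3(BJ)/def2-SVP in the gas phase. The blind forecast of 30.0 kcal/mol for the barrier in electronic energy above the reactant at its lowest located minimum at ωB97M-V/def2-TZVP//B3LYP-D3(BJ)/def2-SVP in the gas phase lies 1.8 kcal/mol under the calculated value and counts as a hit.

Does that number depend on where the count begins? The minimum at the end of the path is a starting point of its own, and the calculation has a 31.8 kcal/mol barrier in electronic energy above the minimum at the reactant end of the path at ωB97M-V/def2-TZVP//B3LYP-D3(BJ)/def2-SVP in the gas phase.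

What happens when the method changes and the geometries stay? On the geometries optimised at B3LYP-D3(BJ)/def2-SVP, the saddle point's and those of the minima on both sides, the barrier in electronic energy above the reactant at its lowest located minimum in the gas phase comes to 26.7 kcal/mol at B3LYP-D3(BJ)/def2-SVP, 25.9 kcal/mol at B3LYP-D3(BJ)/6-31G(d), 33.1 kcal/mol at M06-2X/6-31G(d), 32.9 kcal/mol at M06-2X/def2-TZVP and 31.8 kcal/mol at ωB97M-V/def2-TZVP.

Each of these can be read against the level of the geometry itself. Set against B3LYP-D3(BJ)/def2-SVP, B3LYP-D3(BJ)/6-31G(d)//B3LYP-D3(BJ)/def2-SVP moves the barrier, counted from the reactant at its lowest located minimum, by 0.8 kcal/mol, which counts as about the same, both in electronic energy in the gas phase. Set against B3LYP-D3(BJ)/def2-SVP, M06-2X/6-31G(d)//B3LYP-D3(BJ)/def2-SVP raises the barrier, counted from the reactant at its lowest located minimum, by 6.4 kcal/mol, both in electronic energy in the gas phase. Set against B3LYP-D3(BJ)/def2-SVP, M06-2X/def2-TZVP//B3LYP-D3(BJ)/def2-SVP raises the barrier, counted from the reactant at its lowest located minimum, by 6.2 kcal/mol, both in electronic energy in the gas phase.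

And what of the medium? Going from the gas phase to a conductor-like polarizable continuum model of toluene at B3LYP-D3(BJ)/def2-SVP, in electronic energy, moves the barrier, counted from the reactant at its lowest located minimum, by 0.7 kcal/mol, which counts as about the same. Two further treatments of the medium remain. Going from the gas phase to a conductor-like polarizable continuum model of acetonitrile at B3LYP-D3(BJ)/def2-SVP, in electronic energy, lowers the barrier, counted from the reactant at its lowest located minimum, by 1.3 kcal/mol. Going from the gas phase to the SMD (solvation model based on density) continuum model of acetonitrile at B3LYP-D3(BJ)/def2-SVP, in electronic energy, lowers the barrier, counted from the reactant at its lowest located minimum, by 1.7 kcal/mol.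

Where does the step lead? The path shows a reaction energy of -13.0 kcal/mol in electronic energy between the minima at the two ends of the path at ωB97M-V/def2-TZVP//B3LYP-D3(BJ)/def2-SVP in the gas phase. The same path shows a reaction energy of -11.6 kcal/mol in electronic energy between the minima at the two ends of the path at B3LYP-D3(BJ)/def2-SVP in the gas phase. The reaction has a reaction energy of -14.9 kcal/mol in electronic energy between the separate, relaxed molecules of the two sides at ωB97M-V/def2-TZVP//B3LYP-D3(BJ)/def2-SVP in the gas phase. The blind forecast of -18.0 kcal/mol for the reaction energy in electronic energy between the separate, relaxed molecules of the two sides at ωB97M-V/def2-TZVP//B3LYP-D3(BJ)/def2-SVP in the gas phase lies 3.1 kcal/mol under the calculated value.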